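Which bonds have to be made and which broken, by their atom labels, in `C[C:7](C)=[S+:3][O-:6].C[C:2]#[C:5]c1ccccc1Cl>>C[C:7]1(C)[S:3][O:6][C:2](C)=[C:5]1c1ccccc1Cl`? The step drawn here, read from left to right, is a 1,3-dipolar cycloaddition of a sulfine (a thiocarbonyl oxide) to an alkyne.

You have two new bonds to find, C7-C5 and O6-C2, and each joins one molecule to the other. Which end of the alkyne bonds to which end of the sulfine? C5, the alkyne carbon bearing the aryl ring, bonds to the carbon C7, while C2, the alkyne carbon bearing the methyl group, bonds to the oxygen O6.

And which bonds are gone? None breaks: every pair of atoms joined on the left stays joined on the right. C7-S3 is drawn double in the sulfine and drops to a single bond in the product. C5-C2 is drawn triple in the alkyne and stands as a double bond in the product.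

Now look at the molecules themselves. In the sulfine, `C[C:7](C)=[S+:3][O-:6]`, C7 carries two methyl groups, S3 has a positive formal charge, and O6, bonded only to S3, has a negative one. The alkyne, `C[C:2]#[C:5]c1ccccc1Cl`, has a phenyl ring on C5, with chlorine on the ring carbon next to the point of attachment.

What do you get on the right? The product, `C[C:2]1=[C:5](c2ccccc2Cl)[C:7](C)(C)[S:3][O:6]1`, is a neutral molecule with no formal charges and a five-membered ring. Read round, that ring is C7, S3, O6, C2, C5, and it closes back on C7. C7 now has four neighbours: two methyl carbons, S3 and C5.

The geometries come from B3LYP-D3(BJ)/def2-SVP and stay the same at both levels; each reaction energy is taken between the separate, relaxed molecules of the two sides; the energies are electronic, in the gas phase. This step's reaction energy is -45.2 kcal/mol at B3LYP/def2-SVP and -57.7 kcal/mol at B3LYP-D3(BJ)/def2-SVP: a shift of -12.5 kcal/mol. Within the class, over 679 counted steps, the shift has a median of -8.7 kcal/mol, eight of ten from -10.6 kcal/mol to -6.5 kcal/mol; this step is among those counted and lies under that span. On a further step of the class, the class's rule gives that step's reaction energy at B3LYP-D3(BJ)/def2-SVP as the one at B3LYP/def2-SVP less 8.7 kcal/mol, usually to within 2.2 kcal/mol, that span's farthest reach from its median; what the margin covers is the shift's spread among the counted steps, not the error of either level. On this step: -45.2 kcal/mol less 8.7 kcal/mol gives -53.9 kcal/mol, where B3LYP-D3(BJ)/def2-SVP gives -57.7 kcal/mol, 3.8 kcal/mol away, outside the margin.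

How often such an estimate holds was counted on some computed cases of the class; for further cases it may hold less often.

The def2-SVP basis is too small for the bonds of oxidised sulfur. B3LYP-D3(BJ)/def2-SVP puts this step's reaction energy too low: on the same geometries ωB97M-V/def2-TZVP gives -47.9 kcal/mol.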